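In the reactant `CC(C)O[C:2](=[CH2:4])[CH2:5][N+:8](C)(C)[O-:3]`, an isopropoxy group sits on C2, which is double-bonded to the terminal methylene carbon C4 and single-bonded to the methylene carbon C5. C5 carries N8, a nitrogen with two methyl groups and the oxygen O3; N8 bears a formal positive charge and O3 a formal negative charge. The product is drawn as `CC(C)O[C:2]([CH2:4][O:3][N:8](C)C)=[CH2:5]`. The step drawn here, read from left to right, is a [2,3]-Meisenheimer rearrangement of an allylic amine oxide. The reacting atoms form the chain O3, N8, C5, C2, C4, and the two ends of this chain are the atoms that become bonded. The new bond C4-O3 forms, C5-N8 breaks, C4-C2 drops to a single bond, and C2-C5 rises to a double bond. In the product, O3 links C4 to N8, neither O3 nor N8 carries a formal charge, and C5 is the terminal methylene carbon of the double bond at C2. The class here is one where one molecule passes through the saddle point; the barriers stand above the reactant at its lowest located minimum, and B3LYP-D3(BJ)/def2-SVP, gas phase, supplied energies, geometries and harmonic frequencies. The energy that vibrations keep at absolute zero, the zero-point energy, differs between starting point and saddle point: that difference is added to the electronic barrier. The correction of -1.8 kcal/mol carries this step's electronic barrier, 13.8 kcal/mol, to the barrier with zero-point energy, 12.0 kcal/mol. The corrections of 91 counted steps of the class have a median of -1.5 kcal/mol; four fifths lie from -1.9 kcal/mol to -0.9 kcal/mol; the step told here lies inside that range. For a further step of the class: its electronic barrier less 1.5 kcal/mol, margin 0.6 kcal/mol: enough in at least four of five counted steps. Applied here the rule yields 12.3 kcal/mol, the calculation 12.0 kcal/mol; that leaves 0.3 kcal/mol, which is inside the margin. On the same geometries the more reliable ωB97M-V/def2-TZVP gives this step an electronic barrier of 27.2 kcal/mol.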